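`CCC(=O)[C:3]1=[CH:9][CH2:10][CH:8]=[C:5](C)[CH2:6]1`

How does this ring lose two of its hydrogens, and how high is the climb on the way there?

That is a good question to take slowly, so let us begin with the drawing. The ring has six carbons. C6 carries H6 and stands between C3, which bears the ketone group, and C5, which bears the methyl group. C10 carries H10 and stands between C9 and C8, and neither of those two carries a substituent. The double bonds are drawn as C3-C9 and C5-C8.

Here is the step: `CCC(=O)[C:3]1=[CH:9][CH2:10][CH:8]=[C:5](C)[CH2:6]1>>CCC(=O)[c:3]1[cH:9][cH:10][cH:8][c:5](C)[cH:6]1.[H][H]`.

The step drawn here, read from left to right, is a loss of dihydrogen from a cyclohexa-1,4-diene to an arene.

One bond forms, H10-H6, and two bonds break, H10-C10 and C6-H6.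

Now reason forward from those structures. The forecaster reasoned that the ketone group on C3 would polarize the ring. It reasoned, mistakenly, that H6 should then be the more proton-like hydrogen and H10 the more hydride-like one; in fact the ketone makes H10, on the γ carbon of the enone, the more acidic of the two. In the forecaster's view the protic bond should stretch first, so C6-H6, which it took to be that bond, was expected to change before H10-C10. The forecaster argued that the barrier should come from two carbon-hydrogen bonds, which it mistook for strong ones (both are doubly allylic, and so weak for their kind), stretching before the new bond and the aromatic system have formed. The forecaster judged that the substituents should shift that barrier only slightly from the value for an unsubstituted ring. It pictured the transition state as central, and it expected a single stage with no hidden intermediate.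

Let us turn to the calculation. For every number from here on, the level is B3LYP-D3(BJ)/def2-SVP in the gas phase and the energies are given in electronic energy, unless something else is named; a barrier is counted from the minimum at the reactant end of the path. The bond orders are of Wiberg's kind, in the IAO basis.

Look at the atoms H10 and H6: at 2% of the stretch of the path in which the bonds change the electronic energy at B3LYP-D3(BJ)/def2-SVP in the gas phase is 21.0 kcal/mol above the minimum at the reactant end of the path, with H10-H6 at 1.61 Å (bond order 0.04), H10-C10 at 1.16 Å (0.86), C6-H6 at 1.15 Å (0.87).

Where does the transition state lie? The transition state lies at 36% of the stretch of the path in which the bonds change. The blind forecast that the transition state would be central holds: the three forming and breaking bonds have made 49% of their change in bond order at the transition state, on average: by that measure (under 40% early, over 60% late) it is central; where it lies on the way, in per cent of the stretch, is another measure.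

Next comes the height of that saddle point. The calculation gives a barrier in electronic energy above the minimum at the reactant end of the path at ωB97M-V/def2-TZVP//B3LYP-D3(BJ)/def2-SVP in the gas phase that comes to 50.3 kcal/mol. Beside it stands a barrier in electronic energy above the minimum at the reactant end of the path at B3LYP-D3(BJ)/def2-SVP in the gas phase that comes to 46.3 kcal/mol. The blind forecast of 42.0 kcal/mol for the barrier in electronic energy above the minimum at the reactant end of the path at B3LYP-D3(BJ)/def2-SVP in the gas phase was 4.3 kcal/mol too low.

Do H10-C10 and C6-H6 change together or one after the other? The blind forecast that C6-H6 would change before H10-C10 along the path does not hold: along the path H10-C10 and C6-H6 change together. At the transition state, H10-C10 and C6-H6 are about equally far along. Bond by bond, H10-C10 is half changed at 35% of the stretch of the path in which the bonds change, and C6-H6 is half changed at 36% of that stretch. For the forming bond, H10-H6 is half changed at 39% of that stretch.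

As to the shape of the path, the blind forecast that the path would run in one stage holds: the path runs in one stage.

Now look once more at H10 and H6: at 95% of the stretch of the path in which the bonds change the electronic energy at B3LYP-D3(BJ)/def2-SVP in the gas phase is 23.1 kcal/mol above the minimum at the reactant end of the path, with H10-H6 at 0.77 Å (bond order 0.93), H10-C10 at 2.12 Å (0.04), C6-H6 at 2.09 Å (0.05).

At 95% of that stretch the path is not yet at its end: the energy there lies 23.5 kcal/mol above the minimum at the product end of the path. The step carries a -0.4 kcal/mol reaction energy in electronic energy between the minima at the two ends of the path at B3LYP-D3(BJ)/def2-SVP in the gas phase.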